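Look at the board with me: `ONc1c2c(n([C@@H]3[C@:1]([C@H](O)[C@H](O3)CO)([CH3:3])[O:5][C:7](C)=[O:4])cn2)ncn1>>C[C:7]([OH:4])=[O:5].[C@@H]1(O)[C@H](O[C@H](n2cnc3c(NO)ncnc23)[C:1]1=[CH2:3])CO`. The forecaster thought of one concerted cyclic movement in which O4 would reach over and take H3 from C3 as C1 let go of O5. As drawn, the step is a loss of acetic acid from an acetate. Now read the drawing yourself. In the reactant the acetate is attached to C1 through O5, and C3 is a methyl carbon on C1. In the products the former H3 is on O4, and C1 and C3 make an exocyclic methylene. So O4-H3 forms, O5-C1 breaks and C3-H3 breaks. C1-C3 becomes double, C7-O4 drops to a single bond and C7-O5 becomes double.

How high should the barrier be? The forecaster reasoned that O5-C1 would stretch ahead of the other changes. It expected carbocation-like character at C1 and partial negative charge on the acetate. That charge should make O4 basic enough to pull the proton, and a tertiary centre should favour all this. The forecaster argued that the two ring neighbours of C1 would withdraw electrons inductively and raise the barrier. It reasoned that the free energy barrier should lie close to the enthalpy barrier because the cyclic transition state would freeze only a few rotations.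

And where should the proton stand? The forecaster pictured H3 shared roughly evenly between C3 and O4. It reasoned that the strongly basic developing carboxylate and the largely intact C3-H3 bond would balance each other.

Now the calculation. OrbMol v2 (a neural network potential) produced geometries and energies. The potential was built to copy ωB97M-V/def2-TZVPD. A small network trained on similar steps at the potential's target DFT level corrected each electronic energy. Barriers start from the minimum on the reactant side, as gas-phase free energy (low modes treated after Grimme, 1 atm and 298 K). So how high is it? The computation shows a barrier of 50.2 kcal/mol. The blind forecast of 43.0 kcal/mol for the barrier ended up 7.2 kcal/mol too low. Between the two sides you also have an energy of reaction of 5.1 kcal/mol from start to end of the path, with the products still together as one complex. One initial conformer underlies the barrier.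

What about the bonds themselves? Wiberg bond orders stem from GFN2-xTB. Take O5-C1: you have O5-C1 at 1.42 Å in the path's first minimum and an O5-C1 distance of 1.87 Å at the saddle point. Beside that stands an O5-C1 bond order of 0.39. The acetate carbon C7 shows a C7-O4 bond order of 1.41 and a C7-O5 bond order of 1.45. Its counterpart in the sugar ring is a C1-C3 bond order of 1.38.

Now the proton, and first its carbon side. The optimised structures have C3-H3 of length 1.08 Å at the reactant end and a C3-H3 distance of 1.43 Å at the saddle point. The forecast of 1.32 Å for C3-H3 ended up 0.11 Å too short. The same bond shows a C3-H3 bond order of 0.36.

What of the oxygen side? The product has O4-H3 of length 0.98 Å at the path's end. You then find an O4-H3 bond order of 0.46 in the transition state and an O4-H3 distance of 1.19 Å at the saddle point. The forecast of 1.30 Å for O4-H3 was 0.11 Å too long. Not drawn is a hydrogen bond at the end, from the former H3 to a hydroxyl oxygen. The correction enters the electronic energy only, and the thermal terms are the potential's own.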